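Begin with what sits around the reacting atoms. The hydrocarbon `C[C:5]1=[C:6]([CH2:1]C)C1` is a three-membered ring with a double bond between C5 and C6. C5 carries a methyl group. C6 carries an ethyl group, whose inner carbon is C1, and H1 is one of the hydrogens on C1. The other reactant, `N[C:8]#[N:9]`, has an amino group on C8 and a triple bond from C8 to N9. In the product `C[C:5]1(/[C:8](N)=[N:9]\[H])C/[C:6]1=[CH:1]/C` all of this is one molecule. C5-C8 forms, N9-H1 forms, and C1-H1 breaks. C5-C6 drops to a single bond, C6-C1 rises to a double bond, and the triple bond between C8 and N9 is drawn as a double bond in the product. C5 now has four carbon neighbours, and the double bond stands outside the small ring.

The forecaster reasoned that moving the double bond out of the small ring would make the climb easier than for an ordinary alkene. It thought the cyano group a reluctant partner, and it argued that the amino group should make C8 a poorer target for carbon. Weighing the two, it expected a barrier of middling height. The forecaster reasoned that C5 becomes a carbon with four carbon neighbours, so the contact from C5 to C8 should stay long. It judged N9 a good taker of hydrogen, and it thought the bond from C1 to H1 would be weakened by the double bond growing next to it. The hydrogen was therefore expected to be the further along of the two new bonds at the saddle point.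

The RGD1 data set gives the saddle point and the energies: electronic energies at B3LYP-D3/TZVP in the gas phase, each side as the set optimised it, each molecule on its own. Ours, on the set's geometries, are the bond orders (Wiberg, IAO basis) and the IAO charges, at B3LYP-D3(BJ)/def2-SVP. The set assigned the saddle point to this reaction with a trained classifier, and it reports no path followed from it at a DFT level.

The reacting atoms form a ring of six atoms at the saddle point, and the optimised structure has C5-C8 at 2.18 Å and N9-H1 at 1.41 Å and C1-H1 at 1.30 Å at the transition state. For the new carbon-carbon contact, the forecast of 2.18 Å for C5-C8 came out exactly right, which counts as a hit. The forecast of 1.38 Å for N9-H1 came out 0.03 Å too short, which counts as a hit. How far has each bond come? In bond-order terms, C5-C8 has made 36% of its change in bond order, and N9-H1 has made 41% of its change in bond order. For the bond that breaks, C1-H1 has made 48% of its change in bond order. The two new bonds side by side: the blind forecast that N9-H1 would be further along than C5-C8 at the transition state stays open: the calculation does not settle it. As to where the saddle point stands between the two sides, this is a central transition state.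

Now the energies. The calculation finds a 31.0 kcal/mol barrier above the separate reactants. On that height, the blind forecast of 27.0 kcal/mol for the barrier came out 4.0 kcal/mol too low. Comparing the two sides yields a -29.9 kcal/mol reaction energy. The way back meets a reverse barrier above the product that comes to 60.8 kcal/mol.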